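The forecaster in this case could see the drawn structures of the two molecules, the product and the bonds that change, and it could see no number from the calculation. The discussion concerns one step and one computed path, and the step is drawn as `Br[C:1]([CH:6]=[CH2:8])=[CH2:7].COC(C[CH:5]=[O:9])OC>>COC(C[C@H:5]1[CH2:8][CH:6]=[C:1](Br)[CH2:7][O:9]1)OC`. As drawn, from left to right, this step is a hetero-Diels-Alder reaction of a diene with a heterodienophile. Partner A is `[CH2:8]=[CH:6][C:1](=[CH2:7])Br`, which bears C1, C6, C7 and C8, and partner B is `COC(C[CH:5]=[O:9])OC`, which bears C5 and O9.

The drawing alone settles the connectivity. C8 of partner A joins the carbonyl carbon C5 of partner B, and C7 joins the carbonyl oxygen O9, so a six-membered ring closes. The bromine stays on C1, which lies inside the new ring. The carbonyl carbon carries a methylene group, and that group leads to a carbon bearing two methoxy groups. In the product C8-C5 and C7-O9 are new bonds, C6-C1 rises to a double bond, and C8-C6, C1-C7 and C5-O9 each drop to a single bond.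

From these structures the forecaster built its estimates in two parts. The forecaster reasoned that the largest acceptor coefficient would lie on the carbonyl carbon C5. It expected the bond between C8 and C5 to be considerably more advanced at the transition state than the bond between C7 and O9. The forecaster thought that the oxygen would engage the diene late. C7-O9 should stay long at the transition state, and C8-C5 should be the shorter of the two. It reasoned that this uneven progress would average to a central transition state. For the barrier, the forecaster reasoned that an unactivated aldehyde would be a poor partner for a simple diene. It reasoned that tying two molecules into one would cost translational and rotational freedom, and that this loss would add a penalty to the free energy at standard concentration. The forecaster concluded with a single figure for the free-energy barrier from these two considerations.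

For the energies that come next, unless the sentence names something else, read every energy as free energy (low modes after Grimme, 1 M) at ωB97M-V/def2-TZVP on geometries from B3LYP-D3(BJ)/def2-SVP in the gas phase and every barrier as measured from the separated molecules. The path has a single stage. Both partners must change shape to reach the transition state, and the 25.7 kcal/mol of electronic energy to distort partner A, the 13.8 kcal/mol of electronic energy to distort partner B and the electronic interaction energy of -16.6 kcal/mol between them add up to the barrier of 22.9 kcal/mol in electronic energy above the separated molecules at B3LYP-D3(BJ)/def2-SVP in the gas phase. Across the whole step the calculation has a -11.7 kcal/mol reaction energy at ωB97M-V/def2-TZVP//B3LYP-D3(BJ)/def2-SVP in the gas phase, in free energy (low modes after Grimme, 1 M), between the separate, relaxed molecules of the two sides. The climb to the transition state comes out as a 42.1 kcal/mol barrier at ωB97M-V/def2-TZVP//B3LYP-D3(BJ)/def2-SVP in the gas phase, in free energy (low modes after Grimme, 1 M), above the separated molecules. The blind forecast of 39.0 kcal/mol for the barrier in free energy (low modes after Grimme, 1 M) above the separated molecules at ωB97M-V/def2-TZVP//B3LYP-D3(BJ)/def2-SVP in the gas phase was 3.1 kcal/mol too low.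

The geometry of the saddle point comes next, where the reacting atoms form a ring of six atoms in the exo arrangement. The optimised structure has C8-C5 at 2.10 Å at the transition state. The forecast of 2.05 Å for C8-C5 was 0.05 Å too short, which counts as a hit. The other new contact appears as C7-O9 at 2.00 Å. The forecast of 2.38 Å for C7-O9 was 0.38 Å too long. For comparison, the finished ring has C8-C5 at 1.53 Å at the product end of the path and C7-O9 at 1.41 Å.

Electronic structure gives a further view of the same point, and charges are IAO charges and bond orders are Wiberg bond orders in the IAO basis, at B3LYP-D3(BJ)/def2-SVP. Charge passes between the molecules: partner A has given up 0.17 e of charge at the transition state, and partner B has taken up 0.17 e of charge at the transition state. On the carbonyl carbon the computed path has 0.27 e on C5 at the reactant end of the path and 0.17 e on C5 at the transition state. Of the bonds being made, the saddle point has C8-C5 with a bond order of 0.44 and C7-O9 with a bond order of 0.37. The carbon framework of the diene shows C6-C1 with a bond order of 1.39, C8-C6 with a bond order of 1.44 and C1-C7 with a bond order of 1.45. The carbonyl unit shows C5-O9 with a bond order of 1.45. Measured along each bond's own course, C8-C5 stands at 44% of its change in bond order, and C7-O9 stands at 38% of its change in bond order. On average the two forming bonds stand at 41% of their change in bond order. The blind forecast that the transition state would be central holds: the transition state is central.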